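Two ethyl groups and one nitrogen are drawn on the sulfur of the reactant, and that nitrogen carries a benzoyl group whose ring has a fluorine meta to the carbonyl-bearing position: `CC[S:2]([CH2:3][CH3:4])=[N:5]C(=O)c1cccc(F)c1>>[CH2:4]=[CH2:3].CC[S:2][NH:5]C(=O)c1cccc(F)c1`.

The step drawn here, read from left to right, is a syn elimination of a sulfilimine over five centres, the nitrogen taking the beta hydrogen, giving an alkene and a sulfenamide.

S2 is joined to N5 by a double bond and to the methylene carbons of both ethyl groups. One of these groups is the reacting one: its methylene carbon is C3, bonded to S2, and its methyl carbon is C4, which holds H4 and two further hydrogens. N5 carries no hydrogen in the reactant; its substituents are S2 and the carbonyl carbon of the acyl group. No atom bears a formal charge in the drawing. The reacting atoms make up a chain, H4 on C4, C4 on C3, C3 on S2 and S2 on N5, with H4 at one end and N5 at the other. The H4-N5 bond forms, while the H4-C4 and C3-S2 bonds break. C4-C3 rises to a double bond, and the sulfur-nitrogen bond is drawn single in the product. New on the right are the alkene `[CH2:4]=[CH2:3]`, two methylene ends joined by a double bond, and the sulfenamide `CC[S:2][NH:5]C(=O)c1cccc(F)c1`, whose N5 now bears the former H4 and whose S2 now bears one ethyl group and N5.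

Measured from the reactant at its lowest located minimum, the two barriers share one level, B3LYP-D3(BJ)/def2-SVP in the gas phase, which also gave geometries and harmonic frequencies; in this class one molecule passes through the saddle point. The zero-point energy is the vibrational energy left at absolute zero; the saddle point's share less the starting point's is added to the electronic barrier. With zero-point energy the barrier of this step reads 22.2 kcal/mol, in electronic energy 26.2 kcal/mol: they differ by the correction, -4.0 kcal/mol. 95 of this class's steps give a median correction of -3.7 kcal/mol; their middle four fifths span -3.9 kcal/mol to -3.5 kcal/mol; the step told here lies under that range. The rule to carry over: electronic barrier less 3.7 kcal/mol gives the barrier with zero-point energy, within 0.2 kcal/mol for at least four in five counted steps. For this step the median correction gives 22.5 kcal/mol, the computed barrier 22.2 kcal/mol: a gap of 0.3 kcal/mol, outside the margin. With the geometries unchanged, a better level, ωB97M-V/def2-TZVP, gives this step an electronic barrier of 36.4 kcal/mol.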